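Student: Which atoms of these two molecules become bonded, and what sits on them?

Tutor: The step as drawn is `C[C:6]#[N+:5][O-:3].C1CC[C:9](=[S:7])CC1>>C[C:6]1=[N:5][O:3][C:9]2(CCCCC2)[S:7]1`. As drawn, from left to right, this step is a 1,3-dipolar cycloaddition of a nitrile oxide to a thiocarbonyl group. Acetonitrile oxide, on the left, carries a methyl group on C6, and that carbon is triple-bonded to N5. N5 bears a formal positive charge, and its neighbour O3 bears a formal negative charge. The second molecule is cyclohexanethione, a saturated ring of six carbons in which C9 is double-bonded to the sulfur S7. Two ring methylene groups flank C9, and S7 is a terminal atom with nothing else on it. The right side holds a single molecule, with no formal charge on any atom. Two bonds form: C6-S7 joins the methyl-bearing carbon to the sulfur, and O3-C9 joins the oxygen to the thiocarbonyl carbon. No drawn bond breaks. C6-N5 drops to a double bond, and S7-C9 drops to a single bond. The new ring has five atoms, running C6, N5, O3, C9, S7. C9 is a spiro centre, shared by this ring and the carbocycle.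

Both reaction energies are taken between the separate, relaxed molecules of the two sides, the reactant side's energy being taken off the product side's; the level is B3LYP-D3(BJ)/def2-SVP in the gas phase, for geometries and harmonic frequencies too; throughout this class two molecules become one. This step has an electronic reaction energy of -42.0 kcal/mol; with zero-point energy it stands at -39.0 kcal/mol: a correction of +3.0 kcal/mol. Every vibration keeps some energy even at absolute zero, its zero-point energy; where two molecules join, part of their translation and rotation turns into new vibrations, which add to the product side's zero-point energy. Class aside, over 22,029 computed steps in which two molecules become one, none larger than 28 non-hydrogen atoms, around a median of +4.5 kcal/mol, four in five of the corrections lie from +3.4 kcal/mol to +5.6 kcal/mol; without a class to go by, the estimate is the electronic reaction energy plus 4.5 kcal/mol, give or take 1.1 kcal/mol. That count is mostly of cycloadditions, though, and a whole class of any kind can lie outside its margin. For the 71 steps counted in this class alone the correction has a median of +3.1 kcal/mol and spans +2.5 kcal/mol to +4.1 kcal/mol in four cases of five; this step's own correction lies inside that range. The finer rule puts the reaction energy with zero-point energy of a further step of the class at its electronic reaction energy plus 3.1 kcal/mol, margin 1.0 kcal/mol, as far as that range reaches from the median; it is the correction's spread that the margin measures: how accurate the reaction energy is at this level is another matter. For this step the count of molecules alone leads to -37.5 kcal/mol, the calculation to -39.0 kcal/mol: a gap of 1.5 kcal/mol, outside the count's margin of 1.1 kcal/mol. The class's rule, worked likewise: -42.0 kcal/mol plus 3.1 kcal/mol gives -38.9 kcal/mol, 0.1 kcal/mol from the computed -39.0 kcal/mol, inside the class's margin of 1.0 kcal/mol; here the class's rule comes nearer.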